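Which groups sit on or next to the reacting atoms of the reaction as drawn, `COc1cccc([C:4](=O)[O:8]/[CH:1]=[CH:6]\[C:3](C)=[O:7])c1>>COc1cccc([C:4](=O)[O:7]/[C:3](C)=[CH:6]\[CH:1]=[O:8])c1`?

As drawn, from left to right, this step is a 1,5-shift of an acyl group between the two oxygens of an enol ester of a 1,3-dicarbonyl compound.

What is the reactant? It is an enol ester. Its acid part is a benzoyl group, and the benzene ring carries a methoxy group meta to the carbonyl carbon C4. Its enol part is a chain of four carbons: O8 is bonded to C1, C1 bears one hydrogen and is doubly bonded to C6, C6 bears one hydrogen and is joined to C3, and C3 bears a methyl group and is doubly bonded to O7. O8 and C3 are drawn cis across the double bond between C1 and C6.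

What surrounds the migrating carbon? C4 bears the benzene ring, its own carbonyl oxygen and O8. That carbonyl oxygen keeps its double bond to C4 on both sides of the arrow, and the ring with its methoxy group is the same on both sides.

Which bonds change? O7-C4 forms and O8-C4 breaks, so C4 passes from one oxygen of the chain to the other. In the same step, C3-C6 rises to a double bond and C1-O8 rises to a double bond. O7-C3 drops to a single bond, and C6-C1 drops to a single bond.

What is new in the product? C1 is now an aldehyde carbon, and C3 bears the methyl group and the ester oxygen O7 on a new double bond to C6, with O7 and C1 drawn cis across it.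

Gas phase, electronic energies, barriers from the reactant at its lowest located minimum; the geometries come from B3LYP-D3(BJ)/def2-SVP. At B3LYP-D3(BJ)/def2-SVP this step's barrier is 20.8 kcal/mol, at B3LYP-D3(BJ)/def2-TZVP 20.4 kcal/mol: a move by -0.4 kcal/mol. Eight of ten of the 160 steps of its class computed alike show a move between -0.5 kcal/mol and +0.7 kcal/mol, with a median of -0.1 kcal/mol: this step lies inside that span. Between B3LYP-D3(BJ)/def2-SVP and B3LYP-D3(BJ)/def2-TZVP the class's median move is small, -0.1 kcal/mol: on a next step of this class computed alike it is the allowance that counts: 0.8 kcal/mol around the barrier at B3LYP-D3(BJ)/def2-SVP with the median added, as in eight of ten or more of these steps. For this step the sum is 20.7 kcal/mol and the barrier at B3LYP-D3(BJ)/def2-TZVP 20.4 kcal/mol: 0.3 kcal/mol apart, within the allowance.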